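A: What the forecaster could see was this step as drawn: `CN(C)C(=O)C[CH2:7][C:8](=O)[CH:3]=[N+:2]=[N-:9]>>CN(C)C(=O)C[CH2:7][CH:3]=[C:8]=O.[N:2]#[N:9]`. It also had the bonds that change, the level and the medium, and what it could not see was any number of the calculation.

B: Read the drawing for me.

A: On the left, C8 is a carbonyl carbon bonded to C7 of the chain and to C3. C3 carries the diazo group through N2, with N9 at its outer end, and the dimethylamide group stands at the far end of the chain. On the right, C7 is bonded to C3, C8 holds only C3 and its oxygen, and N2 and N9 have left as dinitrogen. So C7-C3 forms, C7-C8 and C3-N2 break, C8-C3 rises to a double bond, and N2-N9 rises to a triple bond.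

B: What is the step called?

A: The step drawn here, read from left to right, is a Wolff rearrangement.

B: How did the forecaster get from the drawing to a barrier?

A: The forecaster reasoned that loss of dinitrogen would be demanding until the migrating group began to help C3. It expected the amide to be too remote to take part. It judged that C7 would migrate as an ordinary unactivated alkyl carbon. The forecaster guessed its barrier from that picture.

B: And the geometry of the saddle point?

A: The forecaster pictured C3-N2 as stretched and largely broken there, and it pictured the new C7-C3 bond as still long. It concluded that the transition state would be central, balanced between the two ends of the path.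

B: Now the calculation. What are the energies counted against?

A: Energies are given in electronic energy at B3LYP-D3(BJ)/def2-TZVP//B3LYP-D3(BJ)/def2-SVP in the gas phase, unless something else is named, and a barrier is counted from the reactant at its lowest located minimum. Overall the calculation gives a reaction energy of -25.6 kcal/mol in electronic energy between the separate, relaxed molecules of the two sides at B3LYP-D3(BJ)/def2-TZVP//B3LYP-D3(BJ)/def2-SVP in the gas phase.

B: And how high is the climb?

A: The barrier in electronic energy above the reactant at its lowest located minimum in the gas phase, always with the saddle point and the minima on both sides as optimised at B3LYP-D3(BJ)/def2-SVP, comes to 43.0 kcal/mol at B3LYP-D3(BJ)/def2-SVP, 40.1 kcal/mol at B3LYP/6-31G(d), 35.6 kcal/mol at M06-2X/6-311+G(d,p), 36.9 kcal/mol at M06-2X/def2-TZVP and 37.7 kcal/mol at B3LYP-D3(BJ)/def2-TZVP. The blind forecast of 28.0 kcal/mol for the barrier in electronic energy above the reactant at its lowest located minimum at B3LYP-D3(BJ)/def2-TZVP//B3LYP-D3(BJ)/def2-SVP in the gas phase lies 9.7 kcal/mol under the calculated value.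

B: Take the new bond next.

A: The optimised path has C7-C3 measuring 1.51 Å at the product end of the path and C7-C3 measuring 2.23 Å at the transition state. The forecast of 2.20 Å for C7-C3 is 0.03 Å shorter than the calculated value and counts as a hit.

B: What of the bond to the leaving nitrogen?

A: That bond comes with C3-N2 measuring 1.31 Å at the reactant end of the path and C3-N2 measuring 2.22 Å at the transition state. The forecast of 2.00 Å for C3-N2 is 0.22 Å shorter than the calculated value.

B: The third bond, the one that C7 gives up?

A: The optimised geometry has C7-C8 measuring 1.53 Å at the reactant end of the path and C7-C8 measuring 1.59 Å at the transition state. C7-C3 at the transition state, 2.23 Å, is longer than C7-C8, 1.59 Å.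

B: Lengths alone leave the electrons out. What do the bonds look like by order?

A: By bond order is meant the Wiberg bond order in the IAO basis, by charge the IAO charge, at B3LYP-D3(BJ)/def2-SVP. The bond order of C3-N2 at the transition state, 0.20, is smaller than that of C7-C8, 0.80. Between the two nitrogens the calculation has an N2-N9 bond order of 2.96 at the transition state, and C8-C3 comes with a C8-C3 bond order of 1.37.

B: What does N2 carry along the way?

A: It carries 0.26 e on N2 at the reactant end of the path and 0.05 e on N2 at the transition state.

B: Which atoms move in the mode that crosses the barrier?

A: The vibration is a single imaginary frequency of 251i cm-1. C3-N2 makes up 73% of the stretching of the three forming and breaking bonds in the imaginary mode, and C7-C3 makes up 23% of the stretching of the three forming and breaking bonds in the imaginary mode.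

B: Then how far has each bond come?

A: C3-N2 has made 86% of its change in bond order at the transition state, and C7-C3 has made 17% of its change in bond order. For the bond that C7 gives up, C7-C8 has made 17% of its change in bond order. On average the three forming and breaking bonds stand at 40% of their change in bond order. The blind forecast that the transition state would be central does not hold: the transition state is early.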